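In `COCc1cccc([C:1]#[N+:6][S-:5])c1` the carbon C1 carries a benzene ring with a methoxymethyl group in the meta position. C1 is bonded to N6, and N6 to the terminal sulfur S5; N6 has the formal positive charge and S5 the formal negative one. In `Br[C:4]#[CH:2]` the alkyne carbon C4 bears bromine and the alkyne carbon C2 bears hydrogen. The step as drawn is `COCc1cccc([C:1]#[N+:6][S-:5])c1.Br[C:4]#[CH:2]>>COCc1cccc(-[c:1]2[n:6][s:5][cH:2][c:4]2Br)c1`. As drawn, from left to right, this step is a 1,3-dipolar cycloaddition of a nitrile sulfide to an alkyne.

Two new bonds must form, C1-C4 and S5-C2. In the drawn product the bromine stands on C4, right beside C1 with its benzene ring, while the hydrogen stands on C2, right beside S5. The new ring has five members: one sulfur, one nitrogen and three carbons.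

Anyone planning this step wants two numbers. How high is the barrier, and how much energy does the whole step release? And what do those same two numbers come to at other levels?

The saddle point and the minima on both sides were optimised at B3LYP-D3(BJ)/def2-SVP in gas phase, and every other level here is a single point on those geometries. Unless something else is named, an energy here is an electronic energy at B3LYP-D3(BJ)/def2-SVP in the gas phase, and a barrier is counted from the separated molecules. For the saddle point, the calculation finds a barrier of 7.2 kcal/mol in electronic energy above the separated molecules at B3LYP-D3(BJ)/def2-SVP in the gas phase. The whole step comes out as a -83.6 kcal/mol reaction energy in electronic energy between the separate, relaxed molecules of the two sides at B3LYP-D3(BJ)/def2-SVP in the gas phase.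

Next comes a level that keeps the same basis set and changes the functional. Here the saddle point stands at a barrier of 7.1 kcal/mol in electronic energy above the separated molecules at PBE0-D3(BJ)/def2-SVP//B3LYP-D3(BJ)/def2-SVP in the gas phase. For the whole step this level has a -93.4 kcal/mol reaction energy in electronic energy between the separate, relaxed molecules of the two sides at PBE0-D3(BJ)/def2-SVP//B3LYP-D3(BJ)/def2-SVP in the gas phase. Set against the geometry's own level, going from B3LYP-D3(BJ)/def2-SVP to PBE0-D3(BJ)/def2-SVP//B3LYP-D3(BJ)/def2-SVP, in electronic energy in the gas phase, moves the barrier, counted from the separated molecules, by 0.1 kcal/mol, which counts as about the same.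

The next two levels share one functional and use two different basis sets. What do they give? The calculation with the first has a barrier of 12.0 kcal/mol in electronic energy above the separated molecules at M06-2X/6-31G(d)//B3LYP-D3(BJ)/def2-SVP in the gas phase, and the whole step is a -86.3 kcal/mol reaction energy in electronic energy between the separate, relaxed molecules of the two sides at M06-2X/6-31G(d)//B3LYP-D3(BJ)/def2-SVP in the gas phase. In terms of the shift, going from B3LYP-D3(BJ)/def2-SVP to M06-2X/6-31G(d)//B3LYP-D3(BJ)/def2-SVP, in electronic energy in the gas phase, raises the barrier, counted from the separated molecules, by 4.8 kcal/mol. With the second basis set, the saddle point comes in at a barrier of 13.2 kcal/mol in electronic energy above the separated molecules at M06-2X/def2-TZVP//B3LYP-D3(BJ)/def2-SVP in the gas phase. The whole step is then a -83.1 kcal/mol reaction energy in electronic energy between the separate, relaxed molecules of the two sides at M06-2X/def2-TZVP//B3LYP-D3(BJ)/def2-SVP in the gas phase. For this pair of levels, going from B3LYP-D3(BJ)/def2-SVP to M06-2X/def2-TZVP//B3LYP-D3(BJ)/def2-SVP, in electronic energy in the gas phase, raises the barrier, counted from the separated molecules, by 6.0 kcal/mol.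

One further functional remains, on that same second basis set. Its single point has a barrier of 13.5 kcal/mol in electronic energy above the separated molecules at ωB97X-D/def2-TZVP//B3LYP-D3(BJ)/def2-SVP in the gas phase. For the whole step it has a -87.5 kcal/mol reaction energy in electronic energy between the separate, relaxed molecules of the two sides at ωB97X-D/def2-TZVP//B3LYP-D3(BJ)/def2-SVP in the gas phase. Finally, going from B3LYP-D3(BJ)/def2-SVP to ωB97X-D/def2-TZVP//B3LYP-D3(BJ)/def2-SVP, in electronic energy in the gas phase, raises the barrier, counted from the separated molecules, by 6.2 kcal/mol.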